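How high is the barrier when the dimethylamino group of this molecule swings round? I start from the drawing.

`C1[N:6]([C@@H](C=C1c1c(F)ccc(F)c1)c1cccc(O)c1)[C:2]([N:1]([CH3:5])[CH3:4])=[O:3]`

I find a dihydropyrrole ring. Its nitrogen, N6, is bonded to the carbonyl carbon C2. The ring carbon beside N6 is a stereocentre and carries a hydroxyphenyl group. Across the ring, an alkene carbon carries a difluorophenyl group, and a methylene links that carbon back to N6. Both fluorines sit on that aryl ring, and the hydroxy group sits on the other. C2 holds O3 as its carbonyl oxygen and is bonded to N1 on its remaining side. N1 bears the methyl carbons C4 and C5.

What happens here is a rotation about the carbon-nitrogen bond of a urea. I take C2-N1 as my axis, with the ring and its aryl groups on the far side of C2 as the anchor. OrbMol v2 (a neural network potential) provided both energies and geometries.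

The drawing leaves several things open. Which methyl stands beside O3 at each end of the turn? Does N1 stay flat on the way up, or does it fold? Does C2-N1 stretch at the top, and does C2-N6 answer? Does the carbonyl bond take any part? Does the turn end at the energy of its start?

I begin with the methyl groups. The side of O3 is held by C5 at the outset and by C4 at the finish. The torsion angle O3-C2-N1-C4 goes from about 155° at the outset to 66° at the top and to about 5° at the finish. The dihedral angle O3-C2-N1-C5 runs from about -10° through -58° at the top to about -140°. At the top C5 and C4 straddle the carbonyl plane and lean toward O3.

The fold comes next. The sum of the three bond angles at N1 goes from 358° at the outset to about 330° at the top and to 352° at the finish.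

The bonds come after that. At the outset C2-N1 is 1.37 Å, at the top 1.44 Å, at the finish 1.38 Å. At the top C2-N6 is 1.35 Å; it is 1.39 Å at the outset and 1.39 Å at the finish. C2-O3 keeps the value 1.22 Å from start to end.

That settles the shape for me. OrbMol v2 was built to copy ωB97M-V/def2-TZVPD. Now I take the energies. The zero is the first minimum, with gas-phase electronic energy. The second minimum sits 1.9 kcal/mol above the first. I read off a barrier of 5.4 kcal/mol, with 3.5 kcal/mol for the reverse step. The path began from one starting conformer. My walk stays with this single turn of the dimethylamino group. Just one of the two ways over the top was calculated.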